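The reactant is a five-membered ring carrying an ethyl ester group and a methyl group, with the ketone carbon next to the methyl-bearing carbon: `CCOC(=O)[C:3]1=[CH:4][CH2:2][C:5](=[O:7])[C@@H:1]1C>>CCOC(=O)/[C:3]([CH:4]=[CH2:2])=[CH:1]\C.[C-:5]#[O+:7]`. The step drawn here, read from left to right, is a cheletropic loss of carbon monoxide from a cyclic ketone to a diene.

Going round the ring, the atoms run C1, C3, C4, C2, C5 and back to C1. C5 is the ketone carbon, with O7 as its carbonyl oxygen. C1 bears one hydrogen and the methyl group, and it is a stereocentre as drawn. C2 is a methylene group lying between C5 and C4. C3 and C4 share the ring's double bond: C3 bears the ethyl ester group and C4 one hydrogen. The ester atoms and the methyl carbon carry no labels.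

C5 has two carbon neighbours, C1 and C2, and both links must go for carbon monoxide to leave: C2-C5 breaks and C1-C5 breaks, in the same step as drawn. The ring is lost with them, and so is the stereocentre at C1. The drawing shows no new bond between atoms that were previously unconnected; everything else is a change of order. C5-O7 rises to a triple bond as drawn, with a formal negative charge on C5 and a formal positive charge on O7. In the carbon chain left behind, C4-C3 drops to a single bond. C2-C4 rises to a double bond, which gives a methylene end at C2. C3-C1 rises to a double bond, with the methyl group on C1 cis to the ester group on C3 as drawn.

Counted from the reactant at its lowest located minimum: electronic energies, gas phase, geometries from B3LYP-D3(BJ)/def2-SVP throughout. Between B3LYP-D3(BJ)/def2-SVP and ωB97M-V/def2-TZVP this step's barrier moves by +2.7 kcal/mol: from 51.6 kcal/mol to 54.3 kcal/mol. In its class, 378 steps computed alike, the same change comes to +2.5 kcal/mol in the median and to between +1.2 kcal/mol and +3.4 kcal/mol in eight of ten: this step lies inside that span. Add the class's median to a barrier at B3LYP-D3(BJ)/def2-SVP: in eight of ten or more of these steps the sum lay within 1.3 kcal/mol of the barrier at ωB97M-V/def2-TZVP; on a next step of the class allow for as much. For this step the sum is 54.1 kcal/mol and the barrier at ωB97M-V/def2-TZVP 54.3 kcal/mol: 0.2 kcal/mol apart, within the allowance.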